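`C[C@H:1]1C[N:3]=[CH:9][O:8]1`

What has to happen at the reacting atoms for C1-N3 to be made and C1-O8 to be broken in `C[C@H:1]1C[N:3]=[CH:9][O:8]1>>C[C@H:1]1C[N:3]1[CH:9]=[O:8]`?

A class here gathers steps in which the same bonds change; in this step a carbon-nitrogen bond forms, a carbon-oxygen bond breaks, a carbon-oxygen single bond becomes a double bond and a carbon-nitrogen double bond becomes a single bond; its fellow members are steps that start from one molecule, from two public data sets, recomputed here. For the class it counts which bonds change and which of them share an atom, nothing else in the molecule; no member has more than 9 non-hydrogen atoms.

The reactant `C[C@H:1]1C[N:3]=[CH:9][O:8]1` is a five-membered ring of C1, a methylene carbon, N3, C9 and O8. C1 is a stereocentre: it bears a methyl group and a hydrogen, and in the ring it is bonded to O8 and to the methylene carbon. N3 stands between the methylene carbon and C9 and carries no hydrogen. C9 bears one hydrogen, with a double bond to N3 and a single bond to O8. C1 and N3 are not bonded in the reactant; the methylene carbon lies between them. The new bond C1-N3 closes across that carbon, and C1-O8 breaks, which opens the five-membered ring at oxygen. C9-O8 rises to a double bond, and N3-C9 drops to a single bond. At the saddle point, C1, N3, C9 and O8 form a ring of four atoms. The product `C[C@H:1]1C[N:3]1[CH:9]=[O:8]` holds a new three-membered ring of C1, the methylene carbon and N3: C1 now bears nitrogen in place of oxygen, and N3 bears a formyl group, of which C9 is the carbon and O8 the oxygen.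

One level throughout, B3LYP-D3(BJ)/def2-SVP, gas phase, geometries and harmonic frequencies included; in this class one molecule passes through the saddle point; each barrier is taken from the minimum at the reactant end of the path. The zero-point energy is the vibrational energy left at absolute zero; the saddle point's share less the starting point's is added to the electronic barrier. The electronic barrier of this step, 53.6 kcal/mol, becomes 50.5 kcal/mol with zero-point energy: the correction amounts to -3.1 kcal/mol. Four in five of 46 counted steps of the class show a correction from -3.1 kcal/mol to -1.1 kcal/mol, median -2.1 kcal/mol; this step's correction lies at the lower end of that range. To estimate a further step of this class, take 2.1 kcal/mol off its electronic barrier and expect to be within 1.0 kcal/mol, as for at least four in five counted steps. Here: 53.6 kcal/mol less 2.1 kcal/mol leaves 51.5 kcal/mol, against 50.5 kcal/mol computed: 1.0 kcal/mol apart, inside the margin.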